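Take the drawing at its word and no further: `CC[N:2]=[N+:7]=[N-:1].C[C:6]1=[CH:5]C1>>CC[N:2]1[N:7]=[N:1][C@:6]2(C)C[C@H:5]12`. One molecule is an ethyl azide, a chain of three nitrogen atoms whose inner end N2 carries the ethyl group. The other is a cyclopropene with a methyl group on C6. In the product N2-C5 is a new bond and N1-C6 is a new bond, and a ring of five atoms stands fused to the three-membered carbon ring. The C5-C6 and N2-N7 double bonds each drop to a single bond. For the azide and the cyclopropene the starting point has to be fixed: at the reactant end of the path the two partners lie side by side in one complex.

The Wiberg bond orders (IAO basis, at B3LYP-D3(BJ)/def2-SVP) of the bonds that change, each at the reactant end of the path, at the transition state and at the product end: N2-C5 0.00, 0.26, 1.01; N1-C6 0.00, 0.25, 1.04; N2-N7 1.55, 1.46, 1.19; C5-C6 1.90, 1.59, 0.89; N7-N1 2.29, 2.14, 1.73.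

Are the two new bonds, N2-C5 and N1-C6, equally made at the saddle point? N2-C5 joins the ethyl-bearing nitrogen to the ring carbon that holds a hydrogen, while N1-C6 joins the free end of the azide to the methyl-bearing carbon, and for this pair the synchronicity at the transition state is 0.98: it is counted only over the bonds that form or break (N2-C5 and N1-C6), not over those that only change their order, and 1 would mean that all of them have gone through the same share of their change in bond order.

The IAO charges on the labelled atoms, at B3LYP-D3(BJ)/def2-SVP, in e, each at the reactant end of the path, at the transition state and at the product end: N2 -0.29, -0.21, -0.08; N7 0.33, 0.22, -0.05; N1 -0.21, -0.18, -0.21; C5 -0.17, -0.15, -0.07; C6 0.03, 0.00, 0.10.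

N7 is the middle nitrogen of the azide, drawn with a formal positive charge between N2 and N1, and it ends in the nitrogen-nitrogen double bond of the product ring. On the charges, among the labelled atoms N7 has become more negative by 0.11 e on the way to the transition state, more than any other. The product is drawn with N7 and N1 free of formal charge. Along the path from azide and cyclopropene to the fused rings, most of the shift in charge on the labelled atoms comes after the transition state. Does the whole azide carry a net charge against the cyclopropene at the saddle point? Counted over each molecule, neither partner's net charge reaches 0.05 e at the transition state. What remains is the price of closing the ring of five reacting atoms, N2, N7, N1, C6 and C5, and the calculation gives a 15.9 kcal/mol barrier in electronic energy above the separated molecules at ωB97M-V/def2-TZVP//B3LYP-D3(BJ)/def2-SVP in the gas phase.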